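`c1ccc(/[CH:8]=[CH:7]\[O:3][CH2:9][C:5]#[CH:6])nc1`

C8-C6 and O3-C9 are the bonds to be made and broken in `c1ccc(/[CH:8]=[CH:7]\[O:3][CH2:9][C:5]#[CH:6])nc1>>c1ccc([C@H:8]([CH:6]=[C:5]=[CH2:9])[CH:7]=[O:3])nc1`; which is which? The step drawn here, read from left to right, is a propargyl Claisen-type [3,3]-sigmatropic rearrangement to an allene.

What is the reactant? It is an enol ether, and O3 links two carbon chains. On one side of O3 stands C7, an alkene carbon that bears one hydrogen and is joined by a double bond to C8. C8 bears one hydrogen and a pyridine ring, attached through the ring carbon next to the ring nitrogen. As drawn, O3 and the pyridine ring stand cis across the C8-C7 double bond. On the other side of O3 stands C9, a methylene carbon joined to C5, and C5 is joined by a triple bond to C6, which bears one hydrogen.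

Which bond is new and which is lost? C8-C6 is the new bond, joining the two ends of the chain C8, C7, O3, C9, C5, C6, and O3-C9 breaks. At the saddle point these reacting atoms form a ring of six atoms.

What becomes of the bonds between them? C7-O3 rises to a double bond and C8-C7 drops to a single bond. C9-C5 rises to a double bond and C5-C6 drops to a double bond.

What is new in the product, `[CH2:9]=[C:5]=[CH:6][C@H:8]([CH:7]=[O:3])c1ccccn1`? C7 and O3 now make an aldehyde group, and C6, C5 and C9 make an allene with a methylene end at C9. C8 is a stereocentre bearing one hydrogen, the pyridine ring, C7 and C6.

Electronic energies in the gas phase, barriers from the reactant at its lowest located minimum; both levels on geometries from B3LYP-D3(BJ)/def2-SVP.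

33.3 kcal/mol at M06-2X/def2-TZVP, 31.9 kcal/mol at ωB97M-V/def2-TZVP: this step's barrier moves by -1.4 kcal/mol between the two. In its class, 177 steps computed alike, the same change comes to -1.3 kcal/mol in the median and to between -1.8 kcal/mol and -0.9 kcal/mol in eight of ten: this step lies inside that span. The barrier at M06-2X/def2-TZVP with the class's median added came within 0.5 kcal/mol of the barrier at ωB97M-V/def2-TZVP in eight of ten or more of these steps: allow for as much on a next step of the class. On this step itself 33.3 kcal/mol with the median added gives 32.0 kcal/mol, 0.1 kcal/mol from the 31.9 kcal/mol at ωB97M-V/def2-TZVP: within that allowance; taken as it is, the barrier at M06-2X/def2-TZVP misses that at ωB97M-V/def2-TZVP by 1.4 kcal/mol; this step is itself among the 177 steps counted.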